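`FC(F)(F)[CH2:4][C:3][Cl:2]`

Two groups sit at the reacting carbons as drawn: a trifluoromethyl group on C4 and a chlorine atom, Cl2, on C3. The reaction reads `FC(F)(F)[CH2:4][C:3][Cl:2]>>FC(F)(F)/[CH:4]=[CH:3]/[Cl:2]`. As drawn, from left to right, this step is a 1,2-shift of hydrogen in a singlet carbene. The reactant is an open chain of three carbon atoms, with no ring in it. Its end carbon carries three fluorine atoms and belongs to the trifluoromethyl group. The middle carbon, C4, is a methylene carbon bonded to that group, to H4, to a second hydrogen and to C3. C3 is the carbene carbon at the other end of the chain. It has two neighbours, C4 and Cl2, and holds no hydrogen. Of the two hydrogens on C4, H4 is the one that moves, and the second stays on C4 in the drawn product. Cl2 is attached directly to C3, whereas the trifluoromethyl group is attached directly to C4 and stands two bonds from C3. The fluorine atoms lie two bonds from C4, and the carbon-fluorine bonds are drawn alike on both sides. C3-Cl2 is drawn as a single bond on both sides. In the step, the H4-C4 bond breaks and the H4-C3 bond forms, across the same pair of carbon atoms. C4-C3, drawn single in the reactant, rises to a double bond, and the product is an open-chain alkene: C3 now bears Cl2 and the former H4, C4 bears the trifluoromethyl group and one hydrogen, and the trifluoromethyl group and Cl2 stand trans across the double bond as drawn. Counted from the reactant at its lowest located minimum; in this class one molecule passes through the saddle point; all at B3LYP-D3(BJ)/def2-SVP, geometries and harmonic frequencies too, as an ideal gas at 298.15 K and 1 atm. From electronic to Gibbs free energy a barrier adds three changes: zero-point energy, thermal enthalpy, and entropy times minus the temperature. This reaction's barrier: 15.7 kcal/mol in electronic energy, 14.0 kcal/mol in free energy; the correction is -1.7 kcal/mol. 117 reactions of the class are counted: their median correction is -1.6 kcal/mol, and four of five run from -2.6 kcal/mol to -0.8 kcal/mol; here it lies inside that range. For a further reaction of the class: its electronic barrier less 1.6 kcal/mol, margin 1.0 kcal/mol: enough in at least four of five counted reactions. 15.7 kcal/mol less 1.6 kcal/mol leaves 14.1 kcal/mol; computed: 14.0 kcal/mol; the gap, 0.1 kcal/mol, lies inside the margin.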